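`O=[c:3]1[o:8][n:4][c:9](-[c:5]2ccc(C3CC3)cc2)[o:1]1`

Note to self: read the drawing slowly on this one. Start with the reactant. C9 carries the aryl group through the ring carbon C5, and that six-membered ring has a cyclopropyl group para to C5. C9 also stands in a five-membered ring, with N4 on one side and O1 on the other. Going round from N4, the ring runs through O8 to C3 and back through O1 to C9, and C3 bears a carbonyl oxygen outside the ring. So N4 has no group of its own outside the ring, and the aryl group sits next to it, on C9. No atom carries a formal charge on either side of the reaction.

The whole reaction as drawn: `O=[c:3]1[o:8][n:4][c:9](-[c:5]2ccc(C3CC3)cc2)[o:1]1>>O=[C:3]=[O:8].c1c[c:5]([N:4]=[C:9]=[O:1])ccc1C1CC1`.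

Now read the two sides against each other. The five-membered ring is gone. C3 ends up with O8 and its carbonyl oxygen in carbon dioxide, `O=[C:3]=[O:8]`. The other product is the isocyanate `[O:1]=[C:9]=[N:4][c:5]1ccc(C2CC2)cc1`, where the atoms run C5, N4, C9, O1 in a chain. The aryl group has changed its partner: it is on C9 in the reactant and on N4 in the isocyanate. C5-N4 forms. C5-C9 breaks, N4-O8 breaks and C3-O1 breaks. C9-O1 rises to a double bond, and O8-C3 rises to a double bond. The cyclopropyl group stands unchanged on both sides, and none of these bonds touches it. In the calculation, one saddle point separates the reactant from the two products.

Energies are electronic, at B3LYP-D3(BJ)/def2-SVP; the barrier is counted from the minimum at the reactant end of the path; each number in a solvent rests on single points at the gas-phase geometries and is set against the gas phase; 0.5 kcal/mol or less counts as about the same.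

For this step the calculation gives a barrier of 41.8 kcal/mol in the gas phase.

For acetonitrile, the conductor-like model lowers the barrier by 1.4 kcal/mol; SMD lowers it by 1.6 kcal/mol.

For toluene, the conductor-like model lowers the barrier by 0.7 kcal/mol; SMD lowers it by 0.7 kcal/mol.

In the conductor-like model the barrier comes out 0.7 kcal/mol lower in acetonitrile than in toluene.

Charges are IAO charges.

The labelled atoms are the five ring atoms C3, O8, N4, C9 and O1 and the aryl carbon C5: at them C5-N4 forms, C5-C9 breaks, N4-O8 breaks, C3-O1 breaks, C9-O1 rises to a double bond and O8-C3 rises to a double bond.

Signs aside, the labelled atoms bear 0.33 e more charge at the transition state than at the reactant end of the path.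

In every 100 steps computed alike whose labelled atoms bear over 0.10 e more charge, signs aside, at the transition state, acetonitrile in the conductor-like model lowers the barrier in 62, raises it in 17 and leaves it about the same in 21: this step belongs to the 62 with the lower barrier; in SMD acetonitrile lowers this step's barrier.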